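Which groups sit on or next to the reacting atoms in `CC(=O)c1ccc([C-:6]([CH:3]=[CH2:7])[N+:4]#[C:1]C)cc1>>CC(=O)c1ccc([C:6]2=[CH:3][CH2:7][C:1](C)=[N:4]2)cc1`? C6 bears a para-acetylphenyl group, C1 bears a methyl group, C3 bears one hydrogen, and C7 bears two hydrogens as the methylene end of a vinyl group. C6, N4 and C1 carry no hydrogen.

The step drawn here, read from left to right, is a 1,5-electrocyclisation of a C-vinyl nitrile ylide.

What is the molecule on the left? Five atoms form an open chain in the order C7, C3, C6, N4, C1. The vinyl group, made up of C3 and C7, stands on C6, as does the aryl ring, and N4 is the third neighbour of C6. C6 carries a formal negative charge and N4 a formal positive one. Beyond N4, C1 has the methyl group as its one other neighbour.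

What is the molecule on the right? It is a neutral five-membered ring with one nitrogen, running C1, C7, C3, C6, N4 and back to C1. Both formal charges are gone. In the ring, N4 stands between C1 and C6, and C7 stands between C3 and C1. The methyl group now sits on a ring carbon beside the nitrogen, and so does the aryl ring on the nitrogen's other side.

Which bonds are new, and which are gone? C1-C7 forms and joins the two ends of the chain. It is the one new bond, and the drawing has no bond that breaks. C3-C7 drops from a double to a single bond. C6-C3 rises to a double bond. C1-N4 drops from a triple to a double bond.

By reaction energy is meant the difference between the reactant and the product, each at its lowest located minimum; electronic energies in the gas phase are used throughout; both levels are run on one set of geometries, from B3LYP-D3(BJ)/def2-SVP.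

At M06-2X/def2-TZVP this step's reaction energy is -47.8 kcal/mol; at ωB97M-V/def2-TZVP it is -52.0 kcal/mol; the shift is -4.2 kcal/mol.

Over 99 counted steps of this class, the shift has a median of -3.9 kcal/mol, eight of ten from -4.2 kcal/mol to -3.2 kcal/mol; this step is among those counted and lies at the lower end of that span.

With a further step of this class in hand, the estimate of the reaction energy at ωB97M-V/def2-TZVP is the value at M06-2X/def2-TZVP less 3.9 kcal/mol; the margin is 0.7 kcal/mol (how far the span above reaches from its median); what the margin covers is the shift's spread among the counted steps, not the error of either level.

This step by the rule: -47.8 kcal/mol less 3.9 kcal/mol comes to -51.7 kcal/mol, where ωB97M-V/def2-TZVP gives -52.0 kcal/mol; 0.3 kcal/mol apart, inside the margin.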